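Which groups sit on the reacting atoms, and which of them differ? The drawing settles that before anything is computed: `[CH2:5]=[NH+:3][CH2-:9].C/[CH:1]=[CH:4]\CC#N>>C[C@@H:1]1[CH2:5][NH:3][CH2:9][C@@H:4]1CC#N`. The dipole `[CH2:5]=[NH+:3][CH2-:9]` has two bare methylene ends, C5 and C9, on either side of N3. The alkene `C/[CH:1]=[CH:4]\CC#N` carries a methyl group on C1 and a cyanomethyl group on C4. C5-C1 and C9-C4 form, and a ring of five atoms closes. In the second member the alkene is `C/[CH:1]=[CH:4]\CCC`, with a propyl group on C4. The dipole and the methyl group on C1 are common to both, and the one change sits directly on C4, an atom that gains a bond. In the cyanomethyl group, one saturated carbon stands between the cyano group and C4.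

What might such a distant group do? The forecaster reasoned that the cyano group would pull density through that carbon. It expected this pull to lower the empty orbital of the alkene and give the electron-rich dipole a better partner. It thought the propyl group would push density mildly into the alkene. It expected the slim cyanomethyl group to add a small advantage in the same direction. The forecaster expected the cyanomethyl member to have the lower barrier, and it guessed a definite gap between the two.

Unless something else is named, an energy here is an electronic energy at ωB97M-V/def2-TZVP on geometries from B3LYP-D3(BJ)/def2-SVP in the gas phase and a barrier is counted from the separated molecules. The members are compared by their exo transition states, and the endo ones are left out. On the order of the two members, the blind forecast that the cyanomethyl member would have the lower barrier holds: the barrier in electronic energy above the separated molecules at ωB97M-V/def2-TZVP//B3LYP-D3(BJ)/def2-SVP in the gas phase for the cyanomethyl member, -0.6 kcal/mol, is lower than that for the propyl member, 2.3 kcal/mol. The blind forecast of 1.5 kcal/mol for the gap by which the cyanomethyl member would lie below the other, both barriers taken in electronic energy above the separated molecules at ωB97M-V/def2-TZVP//B3LYP-D3(BJ)/def2-SVP in the gas phase, came out 1.4 kcal/mol too small, which counts as a hit. In the calculation, the barrier in electronic energy above the separated molecules at ωB97M-V/def2-TZVP//B3LYP-D3(BJ)/def2-SVP in the gas phase of the propyl member lies 2.9 kcal/mol above that of the cyanomethyl member.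

What has to be known next is the state of each bond at the saddle point. The changed group stands on C4. The next bond to ask about is C9-C4: C9-C4 at the transition state of the propyl member, 2.48 Å, is shorter than that bond at the transition state of the cyanomethyl member, 2.60 Å. And at the other end of the alkene? C5-C1 at the transition state of the propyl member, 2.48 Å, is longer than that bond at the transition state of the cyanomethyl member, 2.40 Å. How do the two distances compare inside each member? C5-C1 at the transition state of the cyanomethyl member, 2.40 Å, is shorter than C9-C4, 2.60 Å, while C5-C1 at the transition state of the propyl member, 2.48 Å, and C9-C4, 2.48 Å, are about the same.

Is a distance enough to judge a bond by? Bond orders are Wiberg bond orders in the IAO basis, at B3LYP-D3(BJ)/def2-SVP. How far along, then, is each pair? At the transition state of the cyanomethyl member, C5-C1 and C9-C4 are about equally far along, and at the transition state of the propyl member, C5-C1 and C9-C4 are about equally far along. The mean share of their change in bond order that the two forming bonds have made at the transition state of the cyanomethyl member, 22%, and that at the transition state of the propyl member, 24%, are about the same. The transition state is early in both members. How evenly do the two bonds change? The synchronicity at the transition state of the propyl member, 0.99, is larger than that at the transition state of the cyanomethyl member, 0.93.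

Where does each path end? The reaction energy in electronic energy between the separate, relaxed molecules of the two sides at ωB97M-V/def2-TZVP//B3LYP-D3(BJ)/def2-SVP in the gas phase for the cyanomethyl member, -73.9 kcal/mol, is lower than that for the propyl member, -71.3 kcal/mol. One more check on the two barriers: the barrier in electronic energy above the separated molecules at B3LYP-D3(BJ)/def2-SVP in the gas phase for the propyl member, 0.2 kcal/mol, is higher than that for the cyanomethyl member, -3.4 kcal/mol.

Does the barrier go along with the C9-C4 distance at the transition state here?

In this pair the lower barrier in electronic energy above the separated molecules at ωB97M-V/def2-TZVP//B3LYP-D3(BJ)/def2-SVP in the gas phase goes with the longer C9-C4 distance at the transition state.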